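Two new bonds have to be made in `COC(=O)[C:3](C(C)=O)=[N+:7]=[N-:5].COCC[C:4]#[CH:1]>>COCC[C:4]1=[CH:1][C@:3](C(C)=O)(C(=O)OC)[N:7]=[N:5]1`: C3-C1 and N5-C4. The step drawn here, read from left to right, is a 1,3-dipolar cycloaddition of a diazo compound to an alkyne. Take nothing on trust, and read the drawing atom by atom.

In `COC(=O)[C:3](=[N+:7]=[N-:5])C(C)=O`, C3 is the carbon of the diazo unit. It carries the ester group and the acetyl group, and it is double-bonded to N7, the nitrogen with the positive formal charge. N5 stands at the outer end of that unit, with the negative formal charge. In `[CH:1]#[C:4]CCOC`, C1 is the alkyne carbon that carries the hydrogen, and C4 is the alkyne carbon that carries the methoxyethyl chain. So the two ends of the three-atom unit C3, N7, N5 have to be joined to the two carbons of the triple bond: C3 goes to C1, and N5 goes to C4.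

The ring in `COCC[C:4]1=[CH:1][C@:3](C(C)=O)(C(=O)OC)[N:7]=[N:5]1` has five atoms. The ester group and the acetyl group both stay on C3, which ends up bonded to four heavy atoms, and the methoxyethyl chain stays on C4. C3-N7 drops to a single bond. C1-C4 is drawn triple on one side and double on the other. The formal charges on N7 and N5 are gone in the drawn ring.

Distances and heights have to come from the calculation. The level is B3LYP-D3(BJ)/def2-SVP in the gas phase, the energies are given in electronic energy and a barrier is counted from the complex of the two partners, unless something else is named. The bond orders are of Wiberg's kind, in the IAO basis.

How far apart do C3 and C1 stand, and N5 and C4? The point at 3% of the stretch of the path in which the bonds change has an electronic energy at B3LYP-D3(BJ)/def2-SVP in the gas phase of 14.6 kcal/mol above the complex of the two partners, with 2.51 Å for C3-C1 (bond order 0.06), 2.55 Å for N5-C4 (0.06).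

Where does the transition state lie? The transition state comes at 34% of the stretch of the path in which the bonds change.

How high is that saddle point? The calculation gives a barrier of 23.7 kcal/mol at B3LYP-D3(BJ)/def2-SVP in the gas phase, in electronic energy, above the complex of the two partners. Beside it stands a barrier of 26.4 kcal/mol at ωB97M-V/def2-TZVP//B3LYP-D3(BJ)/def2-SVP in the gas phase, in electronic energy, above the complex of the two partners.

How far have C3-C1 and N5-C4 come there, by bond order, taken as a pair? The two forming bonds have made 30% of their change in bond order at the transition state, on average: by that measure (under 40% early, over 60% late) it is early; where it lies on the way, in per cent of the stretch, is another measure. The path runs in one stage.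

What do C3-C1 and N5-C4 look like on the far side of the transition state? The point at 74% of the stretch of the path in which the bonds change has an electronic energy at B3LYP-D3(BJ)/def2-SVP in the gas phase of 3.7 kcal/mol below the complex of the two partners, with 1.71 Å for C3-C1 (bond order 0.85), 1.81 Å for N5-C4 (0.79).

The path goes on beyond the point at 74% of that stretch: the energy there is still 32.0 kcal/mol above the minimum at the product end of the path. The step has a -35.7 kcal/mol reaction energy at B3LYP-D3(BJ)/def2-SVP in the gas phase, in electronic energy, between the minima at the two ends of the path.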